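`COC(=O)[N:9]=[N+:2]=[N-:5].FC(F)C[C:4]#[CH:7]>>COC(=O)[n:9]1[n:2][n:5][c:4](CC(F)F)[cH:7]1`

`COC(=O)[N:9]=[N+:2]=[N-:5].FC[C:4]#[CH:7]>>COC(=O)[n:9]1[n:2][n:5][c:4](CF)[cH:7]1`

As drawn, from left to right, either reaction is a 1,3-dipolar cycloaddition of an azide to an alkyne.

The difluoromethyl member and the fluoro member share one azide, which carries a methoxycarbonyl group on N9; N2 is its central nitrogen and N5 its terminal nitrogen. The partner in each is a terminal alkyne: C7 bears the hydrogen, and C4 bears a methylene carbon. In both members two bonds form, N9-C7 and N5-C4, and none is drawn as breaking. N2-N5, drawn as a double bond in the azide, and C7-C4, drawn as a triple bond in the alkyne, both become bonds of the new ring. The one group that is changed stands on the methylene carbon: a difluoromethyl group in the difluoromethyl member, a single fluorine atom in the fluoro member. This methylene carbon is a neighbour of the reacting atom C4 and is itself on neither new bond; the changed group is attached beyond it, one atom removed from C4. Each product is a five-membered triazole ring of N9, N2, N5, C4 and C7, with the methoxycarbonyl group on N9, hydrogen on C7 and the substituted methylene carbon on C4.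

A barrier means, for both members, the height above the separated molecules; the geometries come from B3LYP-D3(BJ)/def2-SVP for both kinds of energy, the harmonic frequencies from the same level; the barriers are told at B3LYP-D3(BJ)/def2-SVP, in the gas phase, all of them; at 1.0 kcal/mol or less a gap counts as too close to call; the free energies are for 298.15 K, each molecule taken as an ideal gas at 1 atm; from two separated molecules a barrier in free energy also counts the free motion that is lost when the two move as one at the saddle point, which the electronic energy leaves out.

In electronic energy the calculation gives 13.6 kcal/mol for the difluoromethyl member and 12.2 kcal/mol for the fluoro member, a gap of 1.4 kcal/mol with the fluoro member as the lower.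

The barriers in free energy are 25.9 kcal/mol for the difluoromethyl member and 24.3 kcal/mol for the fluoro member; the gap is 1.6 kcal/mol, and the lower barrier is the fluoro member's.

The change from electronic energy to free energy moves the difluoromethyl member's barrier by +12.3 kcal/mol and the fluoro member's by +12.1 kcal/mol; the gap between the two, counted as the fluoro member's barrier less the difluoromethyl member's, changes from -1.4 kcal/mol to -1.6 kcal/mol, by 0.2 kcal/mol.

Taking the counted pairs of the class together, 420 pairs of 327 reactions, the sizes of the moves have these medians: 12.5 kcal/mol for a barrier, 0.5 kcal/mol for a gap; for eight of ten gaps the move is 1.0 kcal/mol or less; the order that is called in electronic energy, in 226 pairs, stands in free energy in 165, is turned round in 3 and is too close to call in 58; this pair is one of those counted.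

Where a further pair of the class comes in, carry the gap over from electronic energy to free energy unchanged and allow 1.0 kcal/mol, which covers eight cases of ten; against a gap's 0.5 kcal/mol, a barrier's own median move is 12.5 kcal/mol: twice as much or more; none of these numbers says how accurate the harmonic treatment is.

Worked on this pair: a move of 0.2 kcal/mol, within the 1.0 kcal/mol that eight of ten keep; and the order stands: the lower barrier is the fluoro member's in electronic energy and in free energy.

How often such an estimate holds was counted on some computed cases of the class; for further cases it may hold less often.

B3LYP-D3(BJ)/def2-SVP puts the electronic barriers too low: on the same geometries ωB97M-V/def2-TZVP gives 20.8 kcal/mol for the difluoromethyl member and 19.0 kcal/mol for the fluoro member.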